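Start with what the forecaster could see, and what it could not. It had the two drawn molecules, the product, the list of bonds that change, and the method to be used. It had no number from the calculation. You are in the same position for the next few minutes, so look at the structures with me.

The whole step reads `[H]/N=[C:5](/N)[O:9]N.C[CH:4]=[CH2:2]>>[H]/N=[C:5](/N)[C@@H:4](C)[CH2:2][O:9]N`. To fix the names, partner A is `[H]/N=[C:5](/N)[O:9]N`, which bears C5 and O9, and partner B is `[CH2:2]=[CH:4]C`, which bears C2 and C4. What has to happen? C4-C5 forms, C2-O9 forms, and C5-O9 breaks. The four reacting atoms close a ring of four atoms at the transition state. C5 carries an imino nitrogen and an amino nitrogen, O9 carries an amino group, and C4 carries the methyl group.

How did the forecaster get from there to a barrier? The forecaster reasoned that a single bond adding across a double bond through four centres would get no help from orbital symmetry, so that the climb should be steep. It expected some relief from polarity, since the two nitrogens on C5 should steady that carbon as O9 departs. It thought that the amino group on O9 should let the oxygen leave and attack C2 tolerably. The forecaster judged that the methyl group would offer no real help with the carbon electrophile going to C4. On the geometry, the forecaster argued that C4-C5 should still be long at the saddle point, since it thought that bonds between carbons form late in additions of this kind. It expected C5-O9 to be stretched clearly beyond its resting length. As for the look of the transition state, the forecaster pictured something between the two ends of the path, and it expected charge separation to be only partly developed.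

Now the calculation, and geometry comes before energy. How close have the two carbons come? The optimised saddle point has a C4-C5 distance of 1.96 Å at the transition state, against a C4-C5 distance of 1.53 Å at the product end of the path. On that separation, the blind forecast of 2.20 Å for C4-C5 at the transition state is 0.24 Å longer than the calculated value. Turn to the bond that is given up. It starts with a C5-O9 distance of 1.39 Å at the reactant end of the path and shows a C5-O9 distance of 1.73 Å at the transition state. The forecast of 1.90 Å for C5-O9 is 0.17 Å longer than the calculated value. The remaining contact of the ring is the one from oxygen to the terminal carbon, and here C2-O9 at the transition state, 1.94 Å, is longer than C5-O9, 1.73 Å.

How far has each bond come in electronic terms? A convention is needed for that: the bond orders are of Wiberg's kind, in the IAO basis and the charges are IAO charges, at B3LYP-D3(BJ)/def2-SVP. With it in hand, C4-C5 has made 49% of its change in bond order at the transition state, and C5-O9 has made 47% of its change in bond order. For the new bond to oxygen, C2-O9 has made 41% of its change in bond order. You can also take the mean: on average the three forming and breaking bonds stand at 46% of their change in bond order. The path itself is simple, in that along the path the bonds change in one stage, and the calculation assigns a synchronicity of 0.95 at the transition state. Where along the path does the saddle point lie? The blind forecast that the transition state would be central holds: the transition state is central.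

That leaves the energy, and you need to know how it is counted: barriers are counted from the complex of the two partners; unless something else is named they are given in electronic energy, in the gas phase, at ωB97M-V/def2-TZVP//B3LYP-D3(BJ)/def2-SVP. What does the climb consist of? One way to look at it is to bend each partner into its saddle-point shape and then let the two interact. Done that way, the 55.3 kcal/mol of electronic energy to distort partner A, the 11.8 kcal/mol of electronic energy to distort partner B and the electronic interaction energy of -7.9 kcal/mol between them add up to the barrier of 59.2 kcal/mol in electronic energy above the separated molecules at B3LYP-D3(BJ)/def2-SVP in the gas phase. Which partner pays for the bending? The electronic distortion energy of partner A at B3LYP-D3(BJ)/def2-SVP in the gas phase, 55.3 kcal/mol, is larger than that of partner B, 11.8 kcal/mol. On the far side of the saddle point the step ends with a reaction energy of -13.3 kcal/mol in electronic energy between the minima at the two ends of the path at ωB97M-V/def2-TZVP//B3LYP-D3(BJ)/def2-SVP in the gas phase. And how high is the climb in the convention you were just given? The computed path has a barrier in electronic energy above the complex of the two partners at ωB97M-V/def2-TZVP//B3LYP-D3(BJ)/def2-SVP in the gas phase that comes to 69.7 kcal/mol. For this height, the blind forecast of 49.0 kcal/mol for the barrier in electronic energy above the complex of the two partners at ωB97M-V/def2-TZVP//B3LYP-D3(BJ)/def2-SVP in the gas phase lies 20.7 kcal/mol under the calculated value.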